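Notes to self on a single step and its blind forecast. The forecaster could see the two structures, the bonds that change, the level and the medium; it could see no number from the calculation, no geometry, no energy and no orbital.

Here is the drawing it worked from: `[CH3:7][OH:5].N#Cc1ccc(C[CH:3]=[O:9])cc1>>[CH2:7]=[O:5].N#Cc1ccc(C[CH2:3][OH:9])cc1`. The step drawn here, read from left to right, is an uncatalysed transfer of two hydrogens from an alcohol to a carbonyl group. Partner A is `[CH3:7][OH:5]`, which bears O5, H5, C7 and H7, and partner B is `N#Cc1ccc(C[CH:3]=[O:9])cc1`, which bears C3 and O9.

Reading the structures first. In partner A, C7 carries O5, H7 sits on C7 and H5 sits on O5. In partner B, C3 is double-bonded to O9, and C3 hangs on a methylene group attached to a benzene ring with a cyano group opposite. H7 has to go from C7 to C3, and H5 has to go from O5 to O9. Two bonds form, H7-C3 and H5-O9, and two break, H7-C7 and O5-H5. C7-O5 rises to a double bond and C3-O9 drops to a single bond.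

The forecaster reasoned that no metal or acid was there to polarize the carbonyl. It reasoned that the carbon of partner A had the fewest substituents possible and could not stabilize positive character. It thought that such a thermal transfer would be very costly. The forecaster judged that partner A would end up as the least stabilized carbonyl. It reasoned that the gain in the new alcohol would not make up for that, leaving the exchange uphill. The forecaster concluded that an uphill concerted transfer would put the transition state late. It expected H7 to sit closer to C3 than to C7 there. It guessed a value for each of those two lengths and for the barrier above the complex of the two partners.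

Now the saddle point itself, starting at the carbon end of the transfer. For the new bond on C3, the path ends with H7-C3 measuring 1.11 Å at the product end of the path, and the optimised structure has H7-C3 measuring 1.34 Å at the transition state. The forecast of 1.32 Å for H7-C3 was 0.02 Å too short, which counts as a hit. Over at C7, the path starts with H7-C7 measuring 1.11 Å at the reactant end of the path, and the saddle point has H7-C7 measuring 1.36 Å at the transition state. The forecast of 1.42 Å for H7-C7 was 0.06 Å too long, which counts as a hit. Next comes the oxygen end, which handles H5. Around H5 the transition state has H5-O9 measuring 1.19 Å and O5-H5 measuring 1.19 Å.

Charges are IAO charges and bond orders are Wiberg bond orders in the IAO basis, at B3LYP-D3(BJ)/def2-SVP. With that settled, how far has each bond come? The bond order of H7-C3 at the transition state, 0.47, and that of H5-O9, 0.43, are about the same. The bond order of H7-C7 at the transition state, 0.46, and that of O5-H5, 0.44, are about the same. The carbon-oxygen pair stands at C7-O5 with a bond order of 1.35 at the transition state and C3-O9 with a bond order of 1.31. Counted as progress, the four forming and breaking bonds have made 51% of their change in bond order on average, and the saddle point has a synchronicity of 0.99 at the transition state. The blind forecast that the transition state would be late does not hold: this is a central transition state. H7-C3, H5-O9, H7-C7 and O5-H5 are about equally far along at the transition state, and the path has a single stage.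

Energies next. The level is ωB97M-V/def2-TZVP//B3LYP-D3(BJ)/def2-SVP in the gas phase and the energies are given in free energy (low modes after Grimme, 1 atm), unless something else is named; a barrier is counted from the complex of the two partners. Start with what each partner pays to reach the saddle point. The electronic distortion energy of partner B at B3LYP-D3(BJ)/def2-SVP in the gas phase, 16.3 kcal/mol, is smaller than that of partner A, 47.7 kcal/mol. Next to that stands an electronic interaction energy of -44.3 kcal/mol between the two distorted partners at the transition state at B3LYP-D3(BJ)/def2-SVP in the gas phase. On the orbital side, the gap from the HOMO of partner A to the LUMO of partner B at B3LYP-D3(BJ)/def2-SVP, 5.6 eV, is smaller than the gap from the HOMO of partner B to the LUMO of partner A at B3LYP-D3(BJ)/def2-SVP, 8.7 eV. Between the two ends of the path the calculation has a 3.5 kcal/mol reaction energy in free energy (low modes after Grimme, 1 atm) between the minima at the two ends of the path at ωB97M-V/def2-TZVP//B3LYP-D3(BJ)/def2-SVP in the gas phase.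

The remaining question is how high the climb from the complex goes. The barrier in free energy (low modes after Grimme, 1 atm) above the complex of the two partners in the gas phase, always with the saddle point and the minima on both sides as optimised at B3LYP-D3(BJ)/def2-SVP, comes to 28.9 kcal/mol at B3LYP-D3(BJ)/def2-SVP, 26.1 kcal/mol at PBE0-D3(BJ)/def2-SVP, 31.8 kcal/mol at ωB97X-D/def2-SVP, 33.5 kcal/mol at ωB97X-D/def2-TZVP and 35.1 kcal/mol at ωB97M-V/def2-TZVP. The blind forecast of 47.0 kcal/mol for the barrier in free energy (low modes after Grimme, 1 atm) above the complex of the two partners at ωB97M-V/def2-TZVP//B3LYP-D3(BJ)/def2-SVP in the gas phase was 11.9 kcal/mol too high.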